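Seeing `[NH:6]=[NH:8].C[N:5]=[CH2:9]>>C[NH:5][CH3:9].[N:6]#[N:8]`, the forecaster thought of the dinitrogen triple bond on the right. The forecaster reasoned that this bond should make the step strongly exothermic, and that it should pull the transition state toward the reactant side.

Before we follow that thought further, let us label the board. The step drawn here, read from left to right, is a transfer of two hydrogens from cis-diimide to an imine. Partner A is `[NH:6]=[NH:8]`, which bears H6, H8, N6 and N8, and partner B is `[CH2:9]=[N:5]C`, which bears N5 and C9. H6 sits on N6 and H8 sits on N8. H6 has to reach C9 and H8 has to reach N5. So two bonds form, H6-C9 and H8-N5, and two break, H6-N6 and N8-H8. C9-N5 drops to a single bond and N6-N8 rises to a triple bond. N5 also carries the methyl group, and C9 is the methylene end of the imine.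

Now back to the forecaster, and we take the argument one line at a time. The forecaster reasoned that the imine should be polar, with N5 as its basic end and C9 as its electrophilic end. H8 should then travel as a proton between two nitrogens. H6 was expected to arrive at C9 as something closer to a hydride, and the forecaster judged that the new carbon-hydrogen bond should develop slowly. The forecaster reasoned that the basic nitrogen of the polarized imine should bring the barrier below that of an unactivated double bond. It guessed one figure for that barrier above the complex of the partners. It expected N8-H8 to be clearly stretched at the transition state, and it expected H8-N5 to be somewhat longer. The forecaster concluded that the transition state would be central rather than late, since those two distances should nearly match while the carbon-hydrogen transfer should lag and the product should lie far downhill.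

Let us now turn to the calculation and go through it at our own pace, starting with the energies. Unless something else is named, an energy here is an electronic energy at B3LYP-D3(BJ)/def2-SVP in the gas phase, and a barrier is counted from the complex of the two partners. For the step as a whole we write down a -67.7 kcal/mol reaction energy in electronic energy between the minima at the two ends of the path at B3LYP-D3(BJ)/def2-SVP in the gas phase. The path has a single stage. A line for the frontier orbitals comes next: partner A has the HOMO of partner A at -6.6 eV and the LUMO of partner A at -1.5 eV. Partner B has the HOMO of partner B at -6.9 eV and the LUMO of partner B at -0.3 eV. Setting these across from each other, the gap from the HOMO of partner A to the LUMO of partner B, 6.3 eV, is larger than the gap from the HOMO of partner B to the LUMO of partner A, 5.4 eV.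

What does it cost to bend the two molecules into place? The electronic distortion energy of partner B at B3LYP-D3(BJ)/def2-SVP in the gas phase, 3.5 kcal/mol, is smaller than that of partner A, 7.8 kcal/mol. Once the bent partners face each other, the calculation has an electronic interaction energy of -18.6 kcal/mol between the two distorted partners at the transition state at B3LYP-D3(BJ)/def2-SVP in the gas phase. The climb itself comes out as a 1.6 kcal/mol barrier in electronic energy above the complex of the two partners at B3LYP-D3(BJ)/def2-SVP in the gas phase. The blind forecast of 24.0 kcal/mol for the barrier in electronic energy above the complex of the two partners at B3LYP-D3(BJ)/def2-SVP in the gas phase was 22.4 kcal/mol too high.

Next we walk around the saddle point, one hydrogen at a time, beginning with H8. On the N8 side we note N8-H8 at 1.06 Å at the reactant end of the path and N8-H8 at 1.15 Å at the transition state. The forecast of 1.25 Å for N8-H8 was 0.10 Å too long, which counts as a hit. Across the gap, on the N5 side, the optimised structure has H8-N5 at 1.49 Å. The forecast of 1.32 Å for H8-N5 was 0.17 Å too short. The other hydrogen sits with H6-N6 at 1.14 Å and H6-C9 at 1.70 Å.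

Distances are one view of the structure, and bond orders give us a second. Bond orders are Wiberg bond orders in the IAO basis. The bond order of H6-N6 at the transition state, 0.72, is larger than that of N8-H8, 0.65, and the bond order of H6-C9 at the transition state, 0.19, is smaller than that of H8-N5, 0.26. The heavy-atom bonds on the board stand at a bond order of 2.18 for N6-N8 at the transition state and a bond order of 1.63 for C9-N5. Now let us write down the progress of each bond. N8-H8 has covered 22% of the way to its product bond order, and H8-N5 has covered 21% of the way to its product bond order. H6-N6 has covered 18% of the way to its product bond order, and H6-C9 has covered 17% of the way to its product bond order. On average the four forming and breaking bonds stand at 19% of their change in bond order, and the calculation adds a synchronicity of 0.93 at the transition state.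

Where on the path, then, does the saddle point stand? The blind forecast that the transition state would be central does not hold: the saddle point is early.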